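`C[C@@H]1[CH2:7][CH2:8][C@@H:2]1[O:4]C`

Start with what sits on the reacting atoms: a methoxy group on C2 and a methyl group on the ring carbon next to C2, in `C[C@@H]1[CH2:7][CH2:8][C@@H:2]1[O:4]C>>C[C@@H]1[CH2:7][C@@H:2]1[CH2:8][O:4]C`. A carbon-carbon bond forms, a carbon-oxygen bond forms, a carbon-carbon bond breaks and a carbon-oxygen bond breaks: this step and the other members of its class, steps that start from one molecule, taken from two public data sets and computed anew, share this pattern of bonds. Of a structure only the changing bonds, and which of them have an atom in common, decide on membership; 10 non-hydrogen atoms is the largest member's size.

The reactant is a cyclobutane. Its four ring atoms are the methyl-bearing carbon, the methylene C7, the methylene C8 and C2, and C2 is bonded back to the methyl-bearing carbon. C2 carries one hydrogen and the ether oxygen O4, and O4 carries a methyl group on its other side. C8 is bonded to C2 and to C7. C7 lies across the ring from C2, bonded to C8 and to the methyl-bearing carbon. Neither methylene has a substituent.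

Four bonds change, all among these four labelled atoms. C8-C7 breaks, cutting the ring between the two methylenes. O4-C2 breaks, taking the oxygen off the ring carbon. C2-C7 forms, and O4-C8 forms. At the saddle point C2, C7, C8 and O4 make up a ring of four atoms.

The product is a cyclopropane, with C2, C7 and the methyl-bearing carbon as its ring atoms. C7 is now a ring methylene bonded to C2. C2 bears a methoxymethyl group, in which C8 is the methylene and O4 is the ether oxygen bonded to it.

Both barriers count from the minimum at the reactant end of the path, at B3LYP-D3(BJ)/def2-SVP, with geometries and harmonic frequencies of that level, as an ideal gas at 298.15 K and 1 atm; in this class one molecule passes through the saddle point. A free energy of activation holds more than the electronic barrier: the changes in zero-point energy and thermal enthalpy, and the entropy change times minus the temperature. -5.4 kcal/mol: that is the correction of this step, whose barrier is 94.2 kcal/mol in electronic energy and 88.8 kcal/mol in free energy. -1.5 kcal/mol is the entropy term by itself: translation and nearly all rotation of the single molecule carry through to the saddle point unchanged. Over 92 counted steps of the class: a median correction of -4.9 kcal/mol, -6.5 kcal/mol to -2.4 kcal/mol for four in five; this step's correction lies inside that range. With only the electronic barrier of a further step in hand: take off 4.9 kcal/mol, keep 2.5 kcal/mol as margin; at least four of five counted steps lay inside. Here: 89.3 kcal/mol with the median correction, 88.8 kcal/mol by the calculation: 0.5 kcal/mol apart, inside the margin.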